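How far along its path does the saddle point of the step `CC(=O)[N-:4]/[N+:8](C)=[N:6]/C.C/[CH:5]=[CH:3]/[N+](=O)[O-]>>CC(=O)[N:4]1[N:8](C)[N:6](C)[C@@H:3]([N+](=O)[O-])[C@@H:5]1C` lie, and where does that stand among the steps of its class?

Two bonds form, N6-C3 and N4-C5. No bond is lost: N6-N8 drops to a single bond, and C3-C5 drops to a single bond. As drawn, from left to right, this step is a 1,3-dipolar cycloaddition of an azimine to an alkene.

The azimine is `C/[N:6]=[N+:8](\C)[N-:4]C(C)=O`, a chain of three nitrogens, N4, N8 and N6. N4 carries the formal negative charge and an acetyl group. N8, the middle atom, carries the formal positive charge and a methyl group. N6 is joined to N8 by the double bond and carries a methyl group. The alkene is `C/[CH:5]=[CH:3]/[N+](=O)[O-]`. C3 carries a nitro group and one hydrogen, C5 carries a methyl group and one hydrogen, and these two substituents are drawn trans across the double bond. The carbonyl carbon of the acetyl group is bonded directly to N4, and the nitrogen of the nitro group directly to C3.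

The new bonds join the ends of the chain to the alkene carbons. N6, the end with the methyl group, bonds to C3, the carbon with the nitro group. N4, the end with the acetyl group, bonds to C5, the carbon with the methyl group.

The product `CC(=O)[N:4]1[C@@H:5](C)[C@H:3]([N+](=O)[O-])[N:6](C)[N:8]1C` is a five-membered ring of three nitrogens and two carbons. Read round the ring, the atoms run N4, N8, N6, C3, C5. Every group stays where it stood: the acetyl group on N4, methyl groups on N8 and N6, the nitro group on C3, a methyl group on C5. The formal charges on N4 and N8 are gone in the product, and the nitro group keeps its own pair of charges. C3 and C5 are stereocentres in the product as drawn, each with one hydrogen. The transition state of this path has the endo shape, with the nitro group as the reference group.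

Energies are electronic, at B3LYP-D3(BJ)/def2-SVP in the gas phase, counted from the complex of the two partners; how far a bond has come means the share made of its change in Wiberg bond order between the path's two ends. The barrier comes to 8.7 kcal/mol, the reaction energy to -25.4 kcal/mol. The saddle point has N6-C3 at 2.47 Å (bond order 0.16) and N4-C5 at 1.89 Å (bond order 0.50). On the mean the two forming bonds have come 32% of their way at the saddle point; the 227 steps of its class computed alike show a median of 38%, eight of ten between 33% and 41%: this step lies at the lower edge of that span, within a point of its end. Cut in two at their median reaction energy, -29.2 kcal/mol, these steps part so: the more downhill half has its saddle points at a median of 37%, the other half at 39%: in this class the bonds have come less far at the saddle points of the more downhill steps; this step is of the less downhill half. Beside two other classes computed alike, from the most downhill on, each with its median reaction energy and the median of how far the bonds have come at its saddle points: a 1,3-dipolar cycloaddition of a nitrile imine to a carbonyl group, 66 steps: -43.4 kcal/mol, 26%; this step's class, 227 steps: -29.2 kcal/mol, 38%; a selenoxide syn elimination, 78 steps: -6.5 kcal/mol, 46%. A next step of this step's class has 5 points to allow for around the class's median: eight of ten or more of its steps keep within that; less far the more downhill that next step is.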